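What do the drawn structures show before any number is asked for? The isopropenyl member is `[H]/N=[C:5]1/[NH:1][C:8]1(C(=C)C)[CH3:2]` and the formyl member is `[H]/N=[C:5]1/[NH:1][C:8]1(C=O)[CH3:2]`. Each is a three-membered ring of N1, C5 and C8. C5 carries an exocyclic imine nitrogen. C8 carries the methyl carbon C2 and the one group that varies. Set beside the product `[H]/N=[C:5]([CH3:2])\[C:8](C(=C)C)=[N:1]/[H]`, the reactant shows what must change: C2-C5 forms, C2-C8 breaks, C5-N1 breaks, and C8-N1 rises to a double bond. The varied group sits directly on a reacting atom, the one from which the methyl group departs.

What would one make of that position? The forecaster pictured C8 as short of electrons while the methyl group bridges to C5. It reasoned that a formyl group should compete for density at C8 and should destabilise the transition state. The forecaster argued that the double bond of the isopropenyl group could spread the deficiency over an allylic system, so the isopropenyl member was expected to have the lower barrier.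

A barrier means nothing until its convention is fixed: the level is B3LYP-D3/TZVP in the gas phase and the energies are given in electronic energy, unless something else is named; a barrier is counted from the reactant as the data set optimised it on its own. The energies are the RGD1 data set's own, at B3LYP-D3/TZVP; the set assigned each saddle point to its reaction with a trained classifier and reports no path followed from any of them at a DFT level; bond orders and charges are ours, at B3LYP-D3(BJ)/def2-SVP on the data set's geometries. On the effect of the one change, the calculation gives a plain answer: the barrier in electronic energy at B3LYP-D3/TZVP in the gas phase (above the reactant as the data set optimised it on its own) of the formyl member and that of the isopropenyl member lie 0.9 kcal/mol apart, which counts as about the same. On the two barriers side by side: the blind forecast that the isopropenyl member would have the lower barrier does not hold: the barrier in electronic energy at B3LYP-D3/TZVP in the gas phase (above the reactant as the data set optimised it on its own) for the isopropenyl member, 61.8 kcal/mol, and that for the formyl member, 60.9 kcal/mol, are about the same.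

What does each saddle point look like? A word on the yardstick is needed: by bond order is meant the Wiberg bond order in the IAO basis, at B3LYP-D3(BJ)/def2-SVP on the data set's geometries. The ring bond comes up at once, and the calculation finds that at the transition state of the isopropenyl member, C5-N1 is further along than C2-C5, and C5-N1 is further along than C2-C8 at the transition state of the isopropenyl member. For the other member it finds that at the transition state of the formyl member, C2-C5 is less advanced than C5-N1, and at the transition state of the formyl member, C2-C8 is less advanced than C5-N1. How is the bridging methyl group placed there? The calculation finds that at the transition state of the formyl member, C2-C5 is less advanced than C2-C8. In distances, C2-C5 at the transition state of the isopropenyl member, 2.15 Å, is longer than C2-C8, 1.85 Å, and C2-C5 at the transition state of the formyl member, 2.18 Å, is longer than C2-C8, 1.85 Å.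

Which of these quantities separate the two members? According to the calculation, the two members are about the same in the C2-C5 distance, the C2-C8 distance, the share of its change in bond order that C2-C5 has made, the share of its change in bond order that C2-C8 has made and the share of its change in bond order that C5-N1 has made, all at the transition state. One length does differ in the calculated geometries: C5-N1 at the transition state of the formyl member, 2.46 Å, is longer than that bond at the transition state of the isopropenyl member, 2.41 Å. On the position of the saddle point between the two sides, the calculation finds that the transition state is central in both members. What remains is the energy of the product side, where the calculation finds that the reaction energy in electronic energy at B3LYP-D3/TZVP in the gas phase (between the molecules of the two sides, each as the data set optimised it on its own) for the formyl member, -21.1 kcal/mol, is higher than that for the isopropenyl member, -24.3 kcal/mol.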